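What does it cost one hydrogen to cross from an atom to its neighbour? We write the step on the board: `COc1cccc(C2([S@@H+:3][SiH2-:1])CC2)c1>>COc1cccc(C2([S:3][SiH3:1])CC2)c1`. The step drawn here, read from left to right, is a shift of a hydrogen from sulfur to silicon in the Lewis adduct of a silylene with a single thiol molecule, the second half of the insertion into the S-H bond, computed in the gas phase.

We start on the left. S3 carries a formal positive charge and three bonds: to H3, to Si1 and to a ring carbon. That carbon belongs to a three-membered ring and also carries a phenyl ring with a methoxy group. Si1 carries a formal negative charge and two hydrogens of its own. On the right, both formal charges are gone and Si1 holds three hydrogens. We can read the essential change straight from the drawing: Si1-H3 forms and S3-H3 breaks. Do these two bonds keep pace, or does one run on? And where does the charge go while the hydrogen crosses?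

We begin with the geometry. The optimised transition state has a single imaginary frequency of 846i cm-1 and Si1-H3 at 1.64 Å and S3-H3 at 1.64 Å at the transition state. To give those lengths a scale, we put beside them S3-H3 measuring 1.35 Å at the reactant end of the path and Si1-H3 measuring 1.49 Å at the product end of the path.

Next we fix our terms: bond orders are Wiberg bond orders in the IAO basis and charges are IAO charges, at B3LYP-D3(BJ)/def2-SVP. How far has each bond come? The transition state shows an Si1-H3 bond order of 0.55 at the transition state and an S3-H3 bond order of 0.42. Has one of them moved on past the other? Si1-H3 and S3-H3 are about equally far along at the transition state, with a synchronicity of 1.00 at the transition state. Where does this point lie between the two ends? On average the two forming and breaking bonds stand at 59% of their change in bond order at the transition state, and the transition state is central. Does the path pause anywhere on the way? Along the path the bonds change in one stage.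

Now the charge. Si1 has a charge of -0.09 e on Si1 at the reactant end of the path and then a charge of 0.17 e on Si1 at the transition state. S3 has a charge of 0.24 e on S3 at the reactant end of the path and then a charge of -0.02 e on S3 at the transition state. The travelling hydrogen has a charge of 0.09 e on H3 at the reactant end of the path and then a charge of 0.05 e on H3 at the transition state.

We can return to the opening question. Energies are given in enthalpy at ωB97M-V/def2-TZVP//B3LYP-D3(BJ)/def2-SVP in the gas phase and a barrier is counted from the minimum at the reactant end of the path, unless something else is named. The crossing costs a 16.2 kcal/mol barrier in enthalpy above the minimum at the reactant end of the path at ωB97M-V/def2-TZVP//B3LYP-D3(BJ)/def2-SVP in the gas phase. And where does the step end? The calculation closes it with a reaction energy of -45.9 kcal/mol in enthalpy between the minima at the two ends of the path at ωB97M-V/def2-TZVP//B3LYP-D3(BJ)/def2-SVP in the gas phase.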